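`C/[C:7](c1ccc([N+](=O)[O-])cc1)=[S+:8]\[O-:9].FC(F)(F)[C:6]#[CH:3]>>C[C@@:7]1(c2ccc([N+](=O)[O-])cc2)[S:8][O:9][C:6](C(F)(F)F)=[CH:3]1`

`COc1ccc(/[C:7](C)=[S+:8]/[O-:9])cc1.FC(F)(F)[C:6]#[CH:3]>>COc1ccc([C@:7]2(C)[S:8][O:9][C:6](C(F)(F)F)=[CH:3]2)cc1`

Each of the two reactions drawn here, read from left to right, is a 1,3-dipolar cycloaddition of a sulfine (a thiocarbonyl oxide) to an alkyne.

Same in both: the alkyne, the reacting atoms and the way they connect. The alkyne is a terminal one: C3 carries a hydrogen, C6 carries a trifluoromethyl group, and a triple bond joins the two. The other partner in each case is the sulfine. C7 is double-bonded to S8, S8 has a formal positive charge, and S8 is bonded to O9, which has a formal negative charge. C7 also holds a methyl group.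

Two bonds form, C7-C3 and O9-C6, and no bond breaks as drawn. C7-S8 drops to a single bond, and C3-C6 is a double bond in the product.

The one change is the aryl group on C7. The 4-nitrophenyl member has a benzene ring with a nitro group para to C7. The 4-methoxyphenyl member has a methoxy group at that same position. The ring is attached directly to C7, an atom that gains a bond. The nitro or methoxy group stands on the ring's para carbon, so it is neither on a reacting atom nor next to one.

Each product is a neutral five-membered ring running C7, S8, O9, C6, C3 and back to C7. C6 holds the trifluoromethyl group and C3 its hydrogen. C7 has four single bonds: to methyl, aryl, S8 and C3.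

For either member a barrier is the height above the separated molecules; all barriers here are electronic energies from one level, B3LYP-D3(BJ)/def2-SVP; two barriers that lie 1.0 kcal/mol or less apart count as too close to call; one set of geometries, from the gas phase, serves both media.

The 4-nitrophenyl member comes to a barrier of 11.3 kcal/mol in the gas phase, the 4-methoxyphenyl member to one of 9.7 kcal/mol; the gap is 1.6 kcal/mol, and the lower barrier is the 4-methoxyphenyl member's.

The 4-nitrophenyl member's barrier stands at 12.3 kcal/mol and the 4-methoxyphenyl member's at 10.9 kcal/mol in a conductor-like polarizable continuum model of toluene: the 4-methoxyphenyl member has the lower one, by 1.4 kcal/mol.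

The change from the gas phase to the conductor-like model of toluene moves the 4-nitrophenyl member's barrier by +1.0 kcal/mol and the 4-methoxyphenyl member's by +1.2 kcal/mol; the gap, the 4-methoxyphenyl member's barrier less the 4-nitrophenyl member's, goes from -1.6 kcal/mol to -1.4 kcal/mol: a move of 0.2 kcal/mol.

Across 562 counted pairs of 457 reactions in this class, by size, the median move is 1.6 kcal/mol for a barrier and 0.2 kcal/mol for a gap, and eight gaps of ten move by 0.5 kcal/mol or less; of the 276 pairs whose gap is called in the gas phase, the order is kept in the conductor-like model of toluene by 243, turned round by none and too close to call for 33; this pair is one of those counted.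

With a further pair of the class in view, carry the gap over from the gas phase to the conductor-like model of toluene unchanged and allow 0.5 kcal/mol, which covers eight cases of ten; the barriers themselves move at least twice as far: 1.6 kcal/mol in the median against 0.2 kcal/mol; how true the continuum model is lies outside these numbers.

This pair's own move of the gap, 0.2 kcal/mol, lies within the 0.5 kcal/mol of eight in ten; and the order stands: the lower barrier is the 4-methoxyphenyl member's in the gas phase and in the conductor-like model of toluene.

How often such an estimate holds was counted on some computed cases of the class; for further cases it may hold less often.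

The def2-SVP basis is too small for the bonds of oxidised sulfur. The gas-phase barriers are better taken from ωB97M-V/def2-TZVP, which on the same geometries gives 20.0 kcal/mol for the 4-nitrophenyl member and 18.5 kcal/mol for the 4-methoxyphenyl member.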